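`C[c:9]1[n:2][n:11][cH:5][n:10][n:3]1.CC(C)[C:4]#[CH:1]>>CC(C)[C:4]1=[CH:1][C@@:9]2(C)[N:2]=[N:11][C@@H:5]1[N:10]=[N:3]2`

`C[c:9]1[n:2][n:11][cH:5][n:10][n:3]1.CC(C)(C)[C:4]#[CH:1]>>CC(C)(C)[C:4]1=[CH:1][C@@:9]2(C)[N:2]=[N:11][C@@H:5]1[N:10]=[N:3]2`

Each of the two reactions drawn here, read from left to right, is a Diels-Alder reaction of an azine with an alkyne.

The two structures differ at one position: C4 of the alkyne carries an isopropyl group in the isopropyl member and a tert-butyl group in the tert-butyl member. The carbon of this group is bonded directly to C4, and C4 is a reacting atom that gains a bond. Everything else is common to both members. The azine is the same molecule in both, a six-membered ring of the atoms C9, N2, N11, C5, N10 and N3. C9 bears a methyl group and C5 a hydrogen, and these two carbons stand opposite each other across the ring. The alkyne has its triple bond between C4 and C1, and C1 is the terminal carbon, with a hydrogen. Two bonds form in each member: C9-C1 and C5-C4. No bond breaks in the drawing. C1-C4 drops to a double bond; N2-N11 and N3-N10 each rise to a double bond; C9-N2, C9-N3, N11-C5 and N10-C5 each drop to a single bond. Each product is a bicyclic adduct. Its bridgehead carbons C9 and C5 are linked by three two-atom bridges, N2-N11, N3-N10 and C1-C4, each a double bond; the varied group stands on C4 and the methyl group on C9.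

The zero of both barriers is the separated molecules; the barriers are given in electronic energy, in the gas phase; two barriers that lie 1.0 kcal/mol or less apart count as too close to call; the geometries come from B3LYP-D3(BJ)/def2-SVP for both levels. The isopropyl member comes to a barrier of 21.9 kcal/mol at B3LYP/def2-SVP, the tert-butyl member to one of 23.6 kcal/mol, a gap of 1.7 kcal/mol with the isopropyl member as the lower. The barriers at B3LYP-D3(BJ)/def2-SVP are 12.7 kcal/mol for the isopropyl member and 13.6 kcal/mol for the tert-butyl member: 0.9 kcal/mol apart, and so too close to call. Between B3LYP/def2-SVP and B3LYP-D3(BJ)/def2-SVP the two barriers move by -9.2 kcal/mol (the isopropyl member) and -10.0 kcal/mol (the tert-butyl member); the gap, the tert-butyl member's barrier less the isopropyl member's, goes from +1.7 kcal/mol to +0.9 kcal/mol: a move of 0.8 kcal/mol. Across 50 counted pairs of 50 reactions in this class, by size, the median move is 8.0 kcal/mol for a barrier and 0.9 kcal/mol for a gap, and eight gaps of ten move by 1.2 kcal/mol or less; the order that is called at B3LYP/def2-SVP, in 28 pairs, stands at B3LYP-D3(BJ)/def2-SVP in 15, is turned round in none and is too close to call in 13; this pair is one of those counted. As for a further pair of this class, the estimate of the gap at B3LYP-D3(BJ)/def2-SVP is the gap at B3LYP/def2-SVP, to within 1.2 kcal/mol in eight cases of ten; against a gap's 0.9 kcal/mol, a barrier's own median move is 8.0 kcal/mol: twice as much or more; how true either level is lies outside these numbers. This pair's gap moves by 0.8 kcal/mol, within the allowance of 1.2 kcal/mol; and the order that is called at B3LYP/def2-SVP cannot be called at B3LYP-D3(BJ)/def2-SVP.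

How often such an estimate holds was counted on some computed cases of the class; for further cases it may hold less often.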